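In `CC(C)/[N:4]=[CH:1]/[O:2][c:3]1ccccc1>>CC(C)[N:4]([CH:1]=[O:2])[c:3]1ccccc1`, the left-hand molecule carries an isopropyl group on N4 and a phenyl ring on O2, the ring being attached through C3, while C1 bears one hydrogen. The step drawn here, read from left to right, is a Chapman rearrangement. In the imidate on the left, C1 stands between N4, joined by a double bond, and O2, joined by a single bond. The right-hand molecule is a formamide: C1 is the carbon of a formyl group, and N4 is a tertiary amide nitrogen. On the left, C3 and N4 stand at the ends of a chain of four atoms, with O2 and C1 between them. One new bond appears on the product side: C3-N4 forms and links the two ends of that chain. One bond is gone from the reactant side: C3-O2 breaks, which parts the ring carbon from the oxygen. Between C1 and its two heteroatoms the drawing shows an exchange of bond types: O2-C1 rises to a double bond, and C1-N4 drops to a single bond. No atom in either drawing carries a formal charge. A reaction energy here is the product side's energy less the reactant side's, taken between the reactant and the product, each at its lowest located minimum; throughout this class one molecule becomes another; the level is B3LYP-D3(BJ)/def2-SVP in the gas phase, for geometries and harmonic frequencies too. This step's reaction energy is -19.5 kcal/mol in electronic energy and -19.0 kcal/mol with zero-point energy: a correction of +0.5 kcal/mol. Zero-point energy is what vibrations hold even at absolute zero; no molecule is gained or lost here, so the correction reflects stiffer or softer vibrations, not more or fewer of them. Across all classes, over 14,077 computed steps in which one molecule becomes another (none larger than 26 non-hydrogen atoms), the median correction is 0.0 kcal/mol, four in five from -0.9 kcal/mol to +1.8 kcal/mol; a step of an unknown class can go by its electronic reaction energy alone, give or take 1.8 kcal/mol. For the 151 steps counted in this class alone the correction has a median of +0.6 kcal/mol and spans +0.3 kcal/mol to +0.8 kcal/mol in four cases of five; the step told here stands inside that range. On a further step of the class the estimate of the reaction energy with zero-point energy is its electronic reaction energy plus 0.6 kcal/mol, give or take 0.3 kcal/mol, as far as that range reaches from the median; it is the correction's spread that the margin measures: how accurate the reaction energy is at this level is another matter. Worked on this step, the rule by the count of molecules keeps -19.5 kcal/mol; computed: -19.0 kcal/mol; 0.5 kcal/mol apart, inside the count's margin of 1.8 kcal/mol. With the class's median instead, -19.5 kcal/mol plus 0.6 kcal/mol makes -18.9 kcal/mol, 0.1 kcal/mol away from the computed -19.0 kcal/mol, inside the class's margin of 0.3 kcal/mol; the nearer estimate is the class's.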